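Question: what does "the barrier" mean for the ring closure `CC(=O)/[CH:7]=[N+:5](/C)[CH2-:8].N#C[C:9](C#N)=[CH2:1]>>CC(=O)[C@H:7]1[N:5](C)[CH2:8][C:9](C#N)(C#N)[CH2:1]1`, and how does its value depend on how it is quoted?

Start with the drawn structures. In `CC(=O)/[CH:7]=[N+:5](/C)[CH2-:8]` the nitrogen N5 bears a methyl group and a formal positive charge. On one side of it stands C7, which carries an acetyl group; on the other stands C8, a methylene end with a formal negative charge. In `N#C[C:9](C#N)=[CH2:1]` the carbon C9 carries both cyano groups, and C1 is a methylene end. C7-C1 forms and C8-C9 forms in the same step. The product `CC(=O)[C@@H]1CC(C#N)(C#N)CN1C` is a saturated five-membered ring that holds one nitrogen. In the transition state the acetyl carbonyl group is s-cis to the reacting C7-N5 double bond.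

The forecaster reasoned that the charge-separated partner lies high in energy and that its gap to the alkene's empty orbital would be small. It therefore expected a small positive barrier, which should be pushed up a little by bonding to the carbon with two cyano groups and by the s-cis acetyl group. The forecaster argued that trading a reactive ylide and one pi bond for two sigma bonds should release a great deal of energy.

A convention comes before any value: unless something else is named, an energy here is an electronic energy at ωB97M-V/def2-TZVP on geometries from B3LYP-D3(BJ)/def2-SVP in the gas phase, and a barrier is counted from the separated molecules. For the saddle point the calculation finds a barrier in electronic energy above the separated molecules at ωB97M-V/def2-TZVP//B3LYP-D3(BJ)/def2-SVP in the gas phase that comes to -7.8 kcal/mol. The blind forecast of 4.0 kcal/mol for the barrier in electronic energy above the separated molecules at ωB97M-V/def2-TZVP//B3LYP-D3(BJ)/def2-SVP in the gas phase was 11.8 kcal/mol too high. The product side shows a reaction energy of -56.1 kcal/mol in electronic energy between the separate, relaxed molecules of the two sides at ωB97M-V/def2-TZVP//B3LYP-D3(BJ)/def2-SVP in the gas phase. On this energy of reaction, the blind forecast of -52.0 kcal/mol for the reaction energy in electronic energy between the separate, relaxed molecules of the two sides at ωB97M-V/def2-TZVP//B3LYP-D3(BJ)/def2-SVP in the gas phase was 4.1 kcal/mol too high.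

Now the kind of energy. With vibrations in their ground state, the same saddle point has a barrier in electronic energy with zero-point energy above the separated molecules at ωB97M-V/def2-TZVP//B3LYP-D3(BJ)/def2-SVP in the gas phase that comes to -6.4 kcal/mol. The enthalpy of activation is the difference in enthalpy between the transition state and the starting molecules, that is, the electronic difference with zero-point and thermal terms added. Here it appears as a barrier in enthalpy above the separated molecules at ωB97M-V/def2-TZVP//B3LYP-D3(BJ)/def2-SVP in the gas phase that comes to -6.8 kcal/mol. The next kind is a barrier in free energy (harmonic, 1 atm) above the separated molecules at ωB97M-V/def2-TZVP//B3LYP-D3(BJ)/def2-SVP in the gas phase that comes to 5.9 kcal/mol. As a shift, going from electronic energy to free energy (harmonic, 1 atm) at B3LYP-D3(BJ)/def2-SVP in the gas phase raises the barrier, counted from the separated molecules, by 13.7 kcal/mol. Treating the low modes differently yields a barrier in free energy (low modes after Grimme, 1 atm) above the separated molecules at ωB97M-V/def2-TZVP//B3LYP-D3(BJ)/def2-SVP in the gas phase that comes to 6.7 kcal/mol. Changing the standard state yields a barrier in free energy (harmonic, 1 M) above the separated molecules at ωB97M-V/def2-TZVP//B3LYP-D3(BJ)/def2-SVP in the gas phase that comes to 4.0 kcal/mol, and both changes at once yield a barrier in free energy (low modes after Grimme, 1 M) above the separated molecules at ωB97M-V/def2-TZVP//B3LYP-D3(BJ)/def2-SVP in the gas phase that comes to 4.8 kcal/mol.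

Next the level of theory: with the saddle point and the minima on both sides kept as optimised at B3LYP-D3(BJ)/def2-SVP, the barrier in electronic energy above the separated molecules in the gas phase comes to -11.7 kcal/mol at B3LYP-D3(BJ)/def2-SVP, -2.1 kcal/mol at B3LYP/6-31G(d), -11.6 kcal/mol at M06-2X/6-31G(d) and -7.8 kcal/mol at ωB97M-V/def2-TZVP. Against the geometry's own level, in electronic energy in the gas phase, the change from B3LYP-D3(BJ)/def2-SVP to B3LYP/6-31G(d)//B3LYP-D3(BJ)/def2-SVP raises the barrier, counted from the separated molecules, by 9.6 kcal/mol. Likewise, in electronic energy in the gas phase, the change from B3LYP-D3(BJ)/def2-SVP to M06-2X/6-31G(d)//B3LYP-D3(BJ)/def2-SVP moves the barrier, counted from the separated molecules, by 0.1 kcal/mol, which counts as about the same.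

Finally the medium. Going from the gas phase to a conductor-like polarizable continuum model of toluene at B3LYP-D3(BJ)/def2-SVP, in electronic energy, moves the barrier, counted from the separated molecules, by 0.7 kcal/mol, which counts as about the same, and going from the gas phase to the SMD (solvation model based on density) continuum model of toluene at B3LYP-D3(BJ)/def2-SVP, in electronic energy, moves the barrier, counted from the separated molecules, by 0.4 kcal/mol, which counts as about the same. For the other solvent, going from the gas phase to a conductor-like polarizable continuum model of acetonitrile at B3LYP-D3(BJ)/def2-SVP, in electronic energy, lowers the barrier, counted from the separated molecules, by 1.2 kcal/mol. Going from the gas phase to the SMD (solvation model based on density) continuum model of acetonitrile at B3LYP-D3(BJ)/def2-SVP, in electronic energy, lowers the barrier, counted from the separated molecules, by 2.2 kcal/mol.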